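In `Fc1cc(F)cc([C:9]2=[CH:2][CH:4]=[CH:8]C[CH2:3]2)c1>>Fc1cc(F)cc([C:9]2=[CH:3]C[CH2:8][CH:4]=[CH:2]2)c1`, the bond to be made is H3-C8 and the bond to be broken is H3-C3. The step drawn here, read from left to right, is a [1,5]-sigmatropic hydrogen shift.

The reactant is a carbon ring of six atoms: C9, C2, C4, C8, an unlabelled methylene carbon and C3, in that order around the ring. Two double bonds stand in it, C9-C2 and C4-C8, and the single bond C2-C4 joins them into a diene. C9 bears the one substituent on the ring, a phenyl group with two fluorine atoms, each meta to the point of attachment. C2, C4 and C8 each carry one hydrogen atom and nothing else beyond their ring bonds. C3 is a methylene carbon: it carries H3 and a second hydrogen atom, and it is bonded to C9 and to the unlabelled methylene carbon, which is in turn bonded to C8.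

H3 passes from C3 to C8 along the chain C3, C9, C2, C4, C8, a chain of five carbon atoms. The unlabelled methylene carbon closes the ring between the two ends of that chain, and none of its bonds changes. Along the chain, C3-C9 rises to a double bond and C9-C2 drops to a single bond; C2-C4 rises to a double bond and C4-C8 drops to a single bond.

The product `Fc1cc(F)cc([C:9]2=[CH:3]C[CH2:8][CH:4]=[CH:2]2)c1` holds a new diene, with its double bonds at C3-C9 and C2-C4. C8 is now a methylene carbon bearing the former H3, C3 bears one hydrogen atom, and the difluorophenyl group stands on an inner carbon of the diene, where in the reactant C9 is a diene end.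

Both barriers are electronic energies in the gas phase, counted from the reactant at its lowest located minimum, on geometries from B3LYP-D3(BJ)/def2-SVP. 44.6 kcal/mol at B3LYP-D3(BJ)/def2-SVP, 45.2 kcal/mol at B3LYP-D3(BJ)/def2-TZVP: this step's barrier moves by +0.6 kcal/mol between the two. That move has a median of +1.4 kcal/mol in its class (502 steps computed alike) and runs from +0.7 kcal/mol to +1.9 kcal/mol in eight of ten: this step lies under the lower end of that span. Add the class's median to a barrier at B3LYP-D3(BJ)/def2-SVP: in eight of ten or more of these steps the sum lay within 0.7 kcal/mol of the barrier at B3LYP-D3(BJ)/def2-TZVP; on a next step of the class allow for as much. Held against this step: the sum, 46.0 kcal/mol, lies 0.8 kcal/mol from the barrier at B3LYP-D3(BJ)/def2-TZVP, 45.2 kcal/mol: outside the allowance.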